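Here is the problem as it is set. Take the rearrangement `[H]/N=[C:2](\C[C:7](C)=[O:9])[C:1](C)=O>>[H]/N=[C:2]1\C[C@@:7]1(C)[O:9][C:1](C)=O`, in which a single molecule gives a single molecule. How high is the barrier, and how long are C2-C7, C1-O9 and C1-C2 at the transition state? The convention for the answer is this: unless something else is named, an energy here is an electronic energy at B3LYP-D3/TZVP in the gas phase, and a barrier is counted from the reactant as the data set optimised it on its own. The saddle point and the energies, at B3LYP-D3/TZVP, come from the RGD1 data set, which assigned the saddle point to this reaction with a trained classifier and reports no path followed from it at a DFT level; ours, on the data set's geometries, are the bond orders and charges, at B3LYP-D3(BJ)/def2-SVP.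

Now let us solve it, and you begin where you always begin, with the drawn structures. In the reactant `[H]/N=[C:2](\C[C:7](C)=[O:9])[C:1](C)=O`, the imine carbon C2 carries an acetyl group through C1, and a methylene group links C2 to the ketone carbon C7, which is double-bonded to O9. In the product `[H]/N=[C:2]1\C[C@@:7]1(C)[O:9][C:1](C)=O`, the acetyl carbon C1 sits on O9 as an acetate, and C2, the methylene carbon and C7 make a ring of three atoms.

Which bonds change, then? C1-C2 breaks. C1-O9 forms. C2-C7 forms, and that closes the small ring. C7-O9 drops to a single bond. Which atoms take part at the saddle point? C1, C2, C7 and O9, and you can count for yourself that they make a ring of four atoms.

What would you expect from the structures alone? A forecaster who saw no numbers reasoned that the breaking bond joins two trigonal carbons and should be costly to cleave. It thought that the forming carbon-oxygen bond would repay this only in part at the transition state. The forecaster argued that the three-membered ring should destabilise the product, and that the transition state would inherit part of that cost. It also reasoned that the imine and the ketone could give some push-pull help, but that the orbital alignment would be poor. The forecaster concluded that the barrier should be the kind met in concerted skeletal rearrangements, that the breaking bond would be well stretched, and that the new bond to oxygen would still be long.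

How high is the climb in fact? For this step the calculation gives a barrier of 82.5 kcal/mol in electronic energy at B3LYP-D3/TZVP in the gas phase (above the reactant as the data set optimised it on its own). On the barrier: the blind forecast of 48.0 kcal/mol for the barrier in electronic energy at B3LYP-D3/TZVP in the gas phase (above the reactant as the data set optimised it on its own) came out 34.5 kcal/mol too low.

What about the two sides against each other? The calculation gives a reaction energy in electronic energy at B3LYP-D3/TZVP in the gas phase (between the molecules of the two sides, each as the data set optimised it on its own) that comes to 29.4 kcal/mol. For the way back it gives a reverse barrier of 53.0 kcal/mol in electronic energy at B3LYP-D3/TZVP in the gas phase (above the product as the data set optimised it on its own).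

Next, the geometry of the four-atom ring. The calculated saddle point has C2-C7 at 1.79 Å and C1-O9 at 1.68 Å and C1-C2 at 1.95 Å at the transition state. On the bond from the acetyl carbon to oxygen: the forecast of 1.95 Å for C1-O9 came out 0.27 Å too long. On the bond that breaks: the forecast of 2.05 Å for C1-C2 came out 0.10 Å too long, which counts as a hit.

How far has each bond changed in this one picture? A word on terms: by bond order is meant the Wiberg bond order in the IAO basis, by charge the IAO charge, at B3LYP-D3(BJ)/def2-SVP on the data set's geometries. The calculation gives a C1-C2 bond order of 0.40 at the transition state, and a C7-O9 bond order of 1.21. On the two forming bonds: the bond order of C2-C7 at the transition state, 0.47, is smaller than that of C1-O9, 0.55. As shares of the whole change: C2-C7 has made 49% of its change in bond order at the transition state, C1-O9 has made 50% of its change in bond order, and C1-C2 has made 57% of its change in bond order. On average, the three forming and breaking bonds have made 52% of their change in bond order on average, and the saddle point is central.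

In short: a barrier of 82.5 kcal/mol in electronic energy at B3LYP-D3/TZVP in the gas phase (above the reactant as the data set optimised it on its own); C2-C7 at 1.79 Å and C1-O9 at 1.68 Å and C1-C2 at 1.95 Å at the transition state.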